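`C/[N+:3]([CH2-:1])=[CH:8]/C#N.C/[CH:5]=[CH:2]/C#N>>C[N:3]1[CH2:1][C@H:5](C)[C@@H:2](C#N)[C@H:8]1C#N`

`C/[N+:3]([CH2-:1])=[CH:8]/C#N.C/[CH:5]=[CH:2]/C=O>>C[N:3]1[CH2:1][C@@H:5](C)[C@H:2](C=O)[C@@H:8]1C#N`

As drawn, from left to right, either reaction is a 1,3-dipolar cycloaddition of an azomethine ylide to an alkene.

Notes to self: the single change sits on C2 of the alkene, which carries a cyano group in the cyano member and a formyl group in the formyl member. The ylide is the same molecule in both: C1 is a methylene end with the negative charge, N3 carries the positive charge and a methyl group, and C8, double-bonded to N3, has one hydrogen and a cyano group of its own. The alkene partner is crotononitrile in the cyano member and crotonaldehyde in the formyl member; its double bond is C2-C5, and C5 bears a methyl group. In both reactions two bonds form, C8-C2 and C1-C5, and nothing is drawn as breaking, while C2-C5 and N3-C8 drop to single bonds. The changed group stands directly on a reacting atom: C2 gains a bond to C8. Each product is a five-membered ring, a pyrrolidine, with one nitrogen and four carbons. Going round it: N3 with its methyl, C1 as a ring methylene, C5 with its methyl, C2 with the cyano or formyl group, C8 with its cyano group.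

One set of geometries, from B3LYP-D3(BJ)/def2-SVP, serves both levels; two barriers that lie 1.0 kcal/mol or less apart count as too close to call; for either member a barrier is the height above the separated molecules; the numbers compared are electronic energies in the gas phase. Each member's transition state is the exo one; the endo paths are not compared here.

At M06-2X/def2-TZVP the calculation gives 4.9 kcal/mol for the cyano member and 3.4 kcal/mol for the formyl member; the formyl member's is the lower by 1.5 kcal/mol.

For the cyano member the barrier at ωB97M-V/def2-TZVP is 5.2 kcal/mol, for the formyl member it is 3.6 kcal/mol: the two lie 1.6 kcal/mol apart, and the formyl member has the lower barrier.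

The change from M06-2X/def2-TZVP to ωB97M-V/def2-TZVP moves the cyano member's barrier by +0.3 kcal/mol and the formyl member's by +0.2 kcal/mol; the gap between the two, counted as the formyl member's barrier less the cyano member's, changes from -1.5 kcal/mol to -1.6 kcal/mol, by 0.1 kcal/mol.

Taking the counted pairs of the class together, 93 pairs of 110 reactions, the median size of a barrier's move is 0.2 kcal/mol, that of a gap's move 0.2 kcal/mol; 0.4 kcal/mol or less holds for eight of ten gaps; of the 60 pairs whose gap is called at M06-2X/def2-TZVP, the order is kept at ωB97M-V/def2-TZVP by 56, turned round by none and too close to call for 4; this pair is one of those counted.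

For a further pair of this class, take the gap at M06-2X/def2-TZVP as the estimate of the gap at ωB97M-V/def2-TZVP, usually to within 0.4 kcal/mol; against a gap's 0.2 kcal/mol, a barrier's own median move is 0.2 kcal/mol: no more; the 0.4 kcal/mol comes from the spread of the gaps' moves and holds nothing of the error of either level.

The gap of this pair moves by 0.1 kcal/mol, which lies within the 0.4 kcal/mol of eight in ten; the pair's order holds: the formyl member has the lower barrier at M06-2X/def2-TZVP and at ωB97M-V/def2-TZVP.

How often such an estimate holds was counted on some computed cases of the class; for further cases it may hold less often.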